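The groups on and beside the reacting atoms can be read from the drawing: `O=C1CC[N+:9](=[CH2:2])[N-:4]1.C[C:5]#[C:7]c1cccc(F)c1>>C[C:5]1=[C:7](c2cccc(F)c2)[CH2:2][N:9]2CCC(=O)[N:4]21`. As drawn, from left to right, this step is a 1,3-dipolar cycloaddition of an azomethine imine to an alkyne. The azomethine imine `[CH2:2]=[N+:9]1CCC(=O)[N-:4]1` is built on a ring of five atoms: N4, N9, two methylene carbons and a carbonyl carbon. N4 carries the formal negative charge and is bonded to the carbonyl carbon and to N9. N9 carries the formal positive charge, and its neighbours in the ring are N4 and a methylene carbon. Outside the ring, N9 is double-bonded to C2, a methylene end with two hydrogens and no other substituent. The alkyne `C[C:5]#[C:7]c1cccc(F)c1` has a different group at each end: C5 bears a methyl group, and C7 bears a phenyl ring with fluorine at the meta position. The labels pair C2 with C7 and N4 with C5, joining the methylene end to the aryl-bearing carbon and the negatively charged nitrogen to the methyl-bearing carbon. Two bonds form, C2-C7 and N4-C5. C2-N9 drops to a single bond, and C7-C5, triple in the alkyne, is drawn double in the product `CC1=C(c2cccc(F)c2)CN2CCC(=O)N12`. The new bonds close a second ring of five atoms, which shares the nitrogen-nitrogen bond with the original ring, and neither nitrogen now carries a formal charge. The geometries come from B3LYP-D3(BJ)/def2-SVP; the barriers, electronic energies in the gas phase, count from the separated molecules. The barrier of this step: 15.5 kcal/mol at B3LYP/def2-SVP; 6.0 kcal/mol at B3LYP-D3(BJ)/def2-SVP; the move, -9.5 kcal/mol. Computed alike, 392 steps of its class show a median move of -8.6 kcal/mol; eight of ten moves range from -10.1 kcal/mol to -7.3 kcal/mol: this step lies inside that span. The B3LYP-D3(BJ)/def2-SVP barrier of a next step computed alike is estimated from its B3LYP/def2-SVP barrier by adding the class's median, and 1.5 kcal/mol is the allowance: no fewer than eight of ten counted steps lay within the allowance. With nothing added this step's barriers at B3LYP/def2-SVP and at B3LYP-D3(BJ)/def2-SVP lie 9.5 kcal/mol apart; once the median is added the distance is 0.9 kcal/mol (the sum: 6.9 kcal/mol): within the allowance. This step belongs to the 392 steps counted.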